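How high is the barrier for this step? I turn to the drawing first. `[Rh+2:6]<-1<-2<-3<-4([O:4]C(=[O:3])C)(<-[cH]5[cH]1[cH]2[cH-]4[cH]53)<-[n:2]1c2sccc2c(Nc2ccc(cc2)CC(O)=O)nc1-c1cccc[cH:1]1>>[Rh+2:6]<-1<-2<-3<-4<-5([c:1]6ccccc6-c6[n:2]1c1c(c(Nc7ccc(cc7)CC(O)=O)n6)ccs1)(<-[O:4]=C(C)[OH:3])<-[cH]1[cH]5[cH]2[cH-]4[cH]13` OrbMol v2 (a neural network potential) produced both energies and geometries. I take stock of the metal, Rh6. The ligands of Rh6 at the start include cyclopentadienyl and acetate. I count the cyclopentadienyl ring as one side-on ligand, with all of its carbons pointing to rhodium. The acetate reaches the metal through O4, and O3 is its free oxygen. A third ligand lends electrons through N2, a ring nitrogen of a thiophene fused to a pyrimidine. The carbon beside N2 carries a phenyl ring, and C1 is an ortho carbon of that ring. At the far end of the pyrimidine sits an aniline nitrogen, and its benzene ring bears an acetic acid arm at the para position. That arm stays out of the action.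

Which atoms move? As drawn, Rh6-C1 and H1-O3 form, and C1-H1 breaks. The drawing shows a metalation of an aromatic carbon by rhodium, with the proton passed to a bound carboxylate. Now I ask what the drawing leaves open. What is the charge of the whole? The complex is a singly charged cation, taken without a counterion. Where does C1 sit at the start? At the start C1 is within reach of Rh6, a contact that is not drawn. What about the acetate's earlier history? Opening the carboxylate chelate comes before this step and is not in the barrier.

What shape do the three points take? I begin with the new metal-carbon bond. Rh6-C1 is 2.21 Å at the saddle point, against 2.50 Å before the step and 2.03 Å after the step. Then I follow the hydrogen from one atom to the other. C1-H1 passes from 1.09 Å before the step to 1.28 Å at the saddle. H1-O3 is 1.40 Å at the transition state and 0.98 Å after the step. At the transition state the angle C1-H1-O3 comes to 164°. Then I check the acetate's hold on the metal. Rh6-O4 is 2.02 Å before the step, 2.06 Å at the saddle and 2.14 Å after the step. Next I look at the angles around rhodium. The angle N2-Rh6-C1 is 77° at the saddle point and 79° after the step. The angle O4-Rh6-C1 is 102° at the saddle point.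

Where do the energies come from? OrbMol v2 aims to copy ωB97M-V/def2-TZVPD, and a small network trained at that level on similar steps corrected its electronic energies. Zero-point energy is left out of the electronic energies, and a hydrogen moves in this step. Gas-phase electronic energy is meant, counted from the starting form. I write down an activation barrier of 4.0 kcal/mol. The path was traced from one starting conformer. Counted from the start, the final form is 16.1 kcal/mol lower. My tally ends with a return barrier of 20.1 kcal/mol.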